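How far along its path does the saddle point of the step drawn below lie, and where does that place the step among the steps of its class?

The answer starts from the groups as drawn in the reactant, `COC(=O)[C:6]1=[C:1](c2cccnc2)[N:4](C)[C:2](=[O:7])[C:8]1=[O:9]`. C6 bears the ester group, joined through its carbonyl carbon, with a methoxy group at the far end. C1 bears a pyridyl ring, joined through the ring position meta to the pyridine nitrogen. N4 bears a methyl group. Each of C2 and C8 bears one oxygen, doubly bonded: O7 on C2 and O9 on C8. The ring of the reactant has five atoms. Going round it, C6 is doubly bonded to C1, C1 is bonded to N4, N4 to C2, C2 to C8, and C8 back to C6. C2 therefore stands between N4 and C8, and the two carbonyl groups are neighbours in the ring.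

The reaction as drawn is `COC(=O)[C:6]1=[C:1](c2cccnc2)[N:4](C)[C:2](=[O:7])[C:8]1=[O:9]>>COC(=O)[C:6](/[C:1](c1cccnc1)=[N:4]/C)=[C:8]=[O:9].[C-:2]#[O+:7]`.

The step drawn here, read from left to right, is a loss of carbon monoxide from a pyrrole-2,3-dione to an imidoylketene.

The account of the step runs as follows. One molecule goes in and two come out. Two bonds break, N4-C2 and C2-C8, and these are the two ring bonds of C2. The ring opens at C2, and C2 leaves with O7 as carbon monoxide, `[C-:2]#[O+:7]`. C2-O7 rises to a triple bond. The other product is the open chain `COC(=O)[C:6](/[C:1](c1cccnc1)=[N:4]/C)=[C:8]=[O:9]`. In this chain N4-C1 rises to a double bond, and N4 still bears its methyl group. C6-C1 drops to a single bond. C8-C6 rises to a double bond, and C6, C8 and O9 now make up the ketene unit. C1 still bears the pyridyl ring and is the carbon of the imine unit. C6 still bears the ester group and links the imine unit to the ketene unit.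

How far have N4-C2 and C2-C8 come at the saddle point?

How far a bond has come means the share that it has made of its change in Wiberg bond order between the path's two ends; energies are electronic, at B3LYP-D3(BJ)/def2-SVP, in the gas phase, counted from the minimum at the reactant end of the path. The step has a barrier of 45.2 kcal/mol and a reaction energy of +35.6 kcal/mol. The saddle point in numbers: N4-C2 2.11 Å (bond order 0.30) and C2-C8 2.26 Å (bond order 0.24). There the two breaking bonds have come 73% of their way on the mean; in its class, 49 steps computed alike, the median is 75% and eight of ten lie between 71% and 78%: this step lies inside that span. Up to a reaction energy of +39.7 kcal/mol, their median, these steps make up the less uphill half, with saddle points at a median of 73%; the other half at 75%: in this class the bonds have come less far at the saddle points of the less uphill steps; this step is of the less uphill half. From class to class: of the 87 classes computed alike, the third whose median reaction energies are the most downhill (-107.9 kcal/mol to -31.5 kcal/mol) has its classes' saddle points at a median of 27%, the middle third 39%, the third at the uphill end (-9.5 kcal/mol to +39.7 kcal/mol) 51%; this step's class, at +39.7 kcal/mol, is of the last third; for related steps textbooks know this direction, the more downhill the earlier the saddle point, as the Hammond postulate. Eight of ten or more of the steps of this step's class keep within 4 points of its median; allow for as much on a next step of the class; less far the less uphill that next step is. With the geometries unchanged, a better level, ωB97M-V/def2-TZVP, gives this step a reaction energy of +26.2 kcal/mol. At ωB97M-V/def2-TZVP the median reaction energy for this step's class would be about +31 kcal/mol in place of +39.7 kcal/mol.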